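`COC(=O)[C@H:6]1[CH2:5][C:2](=O)[N:9]1C`

What happens to C5-C2 and C6-N9 when `COC(=O)[C@H:6]1[CH2:5][C:2](=O)[N:9]1C>>COC(=O)[CH:6]=[CH2:5].C[N:9]=[C:2]=O` runs from left to right?

As drawn, from left to right, this step is a [2+2] cycloreversion of a beta-lactam to an alkene and an isocyanate.

Start with the beta-lactam on the left. Its ring holds four atoms, N9, C2, C5 and C6, in that order, and four ring bonds join them: N9-C2, C5-C2, C5-C6 and C6-N9. Each of these atoms carries something of its own. C2 is the carbonyl carbon, with a double bond to an oxygen outside the ring. C5 is a methylene carbon with two hydrogens. C6 bears one hydrogen and the methyl ester group, and it is the one stereocentre drawn in the molecule. N9 bears a methyl group and has no hydrogen.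

Now the two bonds you ask about. C5-C2 breaks, and C6-N9 breaks. They are opposite edges of the ring and share no atom. The other two ring bonds remain as links between their atoms: C5-C6 rises to a double bond, and N9-C2 rises to a double bond. The ester group on C6, the methyl group on N9 and the oxygen on C2 appear in none of these changes, and their bonds are drawn alike on both sides of the arrow.

Two molecules stand on the right. The alkene has its new double bond between C5 and C6, with a methylene end at C5, and C6 bears the ester group and one hydrogen, with no stereocentre left. The isocyanate has its new double bond between N9 and C2: N9 bears the methyl group, and C2 bears its oxygen and has two neighbours in all.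

Counted from the reactant at its lowest located minimum; in this class one molecule passes through the saddle point; all at B3LYP-D3(BJ)/def2-SVP, geometries and harmonic frequencies too, as an ideal gas at 298.15 K and 1 atm. From electronic to Gibbs free energy a barrier adds three changes: zero-point energy, thermal enthalpy, and entropy times minus the temperature. In electronic energy 56.8 kcal/mol, in free energy 52.1 kcal/mol: this reaction's correction comes to -4.7 kcal/mol. By itself the entropy term is -2.0 kcal/mol: on one molecule's way to the saddle point, translation and nearly all rotation stay as they were. Four in five of 43 counted reactions of the class show a correction from -4.8 kcal/mol to -2.3 kcal/mol, median -3.8 kcal/mol; here it lies inside that range. What to try on a further reaction of the class: take off 3.8 kcal/mol, allow a margin of 1.5 kcal/mol; at least four cases in five stayed inside that. Here: 56.8 kcal/mol less 3.8 kcal/mol leaves 53.0 kcal/mol, against 52.1 kcal/mol computed: 0.9 kcal/mol apart, inside the margin.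

How often such an estimate holds was counted on some computed cases of the class; for further cases it may hold less often.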